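The reacting atoms of `Br[C:8]([CH:6]=[CH2:3])=[CH2:9].c1ccc(CC[CH:2]=[O:4])cc1>>Br[C:8]1=[CH:6][CH2:3][C@H:2](CCc2ccccc2)[O:4][CH2:9]1` form, at the saddle point, a ring of six atoms: C3, C6, C8, C9, O4 and C2. The step drawn here, read from left to right, is a hetero-Diels-Alder reaction of a diene with a heterodienophile. In the first partner, C8 bears the bromine and is joined to the methylene end C9 and to C6, whose own double bond runs to the methylene end C3. The second partner is an aldehyde, and its carbon C2 carries a two-carbon chain that ends in a phenyl ring. Two bonds form, C3-C2 and C9-O4. C2-O4 drops to a single bond, as do C3-C6 and C8-C9, and C6-C8 rises to a double bond. The drawn product is a six-membered ring that holds O4, with the bromine on C8 and the chain on C2.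

The saddle point and the minima on both sides were optimised at B3LYP-D3(BJ)/def2-SVP, and each other level in this discussion is a single point on those geometries. How high does the saddle point stand at each level, and what does each level give for the step as a whole? The setting, unless another is named: electronic energy, B3LYP-D3(BJ)/def2-SVP, the gas phase, with a barrier measured from the separated molecules. The calculation finds a barrier of 21.8 kcal/mol in electronic energy above the separated molecules at B3LYP-D3(BJ)/def2-SVP in the gas phase. Three single points then bear on the same saddle point. The first of them gives a barrier of 30.2 kcal/mol in electronic energy above the separated molecules at B3LYP/6-31G(d)//B3LYP-D3(BJ)/def2-SVP in the gas phase. The second yields a barrier of 32.0 kcal/mol in electronic energy above the separated molecules at B3LYP/def2-SVP//B3LYP-D3(BJ)/def2-SVP in the gas phase. The third brings a barrier of 27.8 kcal/mol in electronic energy above the separated molecules at M06-2X/def2-TZVP//B3LYP-D3(BJ)/def2-SVP in the gas phase.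

Now the step as a whole, with the levels in the same order. The account opens with a -28.9 kcal/mol reaction energy in electronic energy between the separate, relaxed molecules of the two sides at B3LYP-D3(BJ)/def2-SVP in the gas phase. Next stands a -22.6 kcal/mol reaction energy in electronic energy between the separate, relaxed molecules of the two sides at B3LYP/6-31G(d)//B3LYP-D3(BJ)/def2-SVP in the gas phase. Then comes a -22.0 kcal/mol reaction energy in electronic energy between the separate, relaxed molecules of the two sides at B3LYP/def2-SVP//B3LYP-D3(BJ)/def2-SVP in the gas phase. The account closes with a -29.9 kcal/mol reaction energy in electronic energy between the separate, relaxed molecules of the two sides at M06-2X/def2-TZVP//B3LYP-D3(BJ)/def2-SVP in the gas phase.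

How large is the shift in the barrier at each of these levels? Set against B3LYP-D3(BJ)/def2-SVP, B3LYP/6-31G(d)//B3LYP-D3(BJ)/def2-SVP raises the barrier, counted from the separated molecules, by 8.4 kcal/mol; both barriers are in electronic energy in the gas phase. The dispersion term has its own entry in this account: at B3LYP-D3(BJ)/def2-SVP, in electronic energy, the D3(BJ) dispersion term lowers the barrier, counted from the separated molecules, by 10.2 kcal/mol. For the remaining single point, set against B3LYP-D3(BJ)/def2-SVP, M06-2X/def2-TZVP//B3LYP-D3(BJ)/def2-SVP raises the barrier, counted from the separated molecules, by 6.0 kcal/mol; both barriers are in electronic energy in the gas phase.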